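At the reactant end of the path there are two separate partners with no bond between them yet. One is the nitrile oxide `Fc1ccc([C:3]#[N+:1][O-:8])cc1`, the other the alkene `C[C:6](C(F)(F)F)=[CH2:4]`. Reading the nitrile oxide: C3 carries the fluorophenyl ring and is triple-bonded to N1, N1 bears the positive formal charge, and O8 sits on N1 with the negative one. In the alkene, C4 is a plain methylene end, double-bonded to C6, and C6 carries a methyl group and a trifluoromethyl group.

The product is `C[C@@:6]1(C(F)(F)F)[O:8][N:1]=[C:3](c2ccc(F)cc2)[CH2:4]1`, a five-membered ring that runs O8, N1, C3, C4, C6 and back to O8. It has no formal charges. Two bonds have to form to get there. C3-C4 joins the carbon with the aryl ring to the methylene end, and O8-C6 joins the oxygen to the carbon with the two substituents. That puts the oxygen on C6, which ends up with four different groups: methyl, trifluoromethyl, O8 and C4. C3-N1 is drawn triple in the reactant and double in the product, and C4-C6 drops to a single bond. O8-N1 is a single line on both sides of the arrow. The fluorophenyl ring and the two groups on C6 are bystanders in the drawing: none of their bonds is among those that change. At the transition state the reacting atoms make up a ring of five atoms.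

So what is open? How high is the barrier? Where along the path does the transition state lie? Do C3-C4 and O8-C6 change together, or one after the other? And where does the energy stand at the product end?

Conventions for these notes: barriers are counted from the complex of the two partners; unless something else is named they are given in electronic energy, in the gas phase, at B3LYP-D3(BJ)/def2-SVP. Also, by bond order is meant the Wiberg bond order in the IAO basis.

Near the start of the stretch, the thing to look at is the gap between the two pairs of atoms that end up bonded, C3 to C4 and O8 to C6. 3% into the stretch of the path in which the bonds change, the electronic energy at B3LYP-D3(BJ)/def2-SVP in the gas phase stands at 10.9 kcal/mol above the complex of the two partners; C3-C4 is 2.57 Å long (bond order 0.06), O8-C6 is 2.63 Å long (0.05).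

Next comes the top of the climb. In the calculation, the transition state lies at 33% of the stretch of the path in which the bonds change. Judged by how far the bond changes have come, the transition state is early. The climb to that saddle point comes out as a 15.9 kcal/mol barrier in electronic energy above the complex of the two partners at B3LYP-D3(BJ)/def2-SVP in the gas phase. Right beside it stands an 18.2 kcal/mol barrier in electronic energy above the complex of the two partners at ωB97M-V/def2-TZVP//B3LYP-D3(BJ)/def2-SVP in the gas phase.

Now the question of the two new bonds, with one reading for each. C3-C4 is half changed at 45% of the stretch of the path in which the bonds change, and O8-C6 is half changed at 58% of that stretch. As for the overall shape of the change, along the path the bonds change in one stage.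

The final stop is the product end of the stretch, and the same two pairs of atoms are the ones to read there. 97% into the stretch of the path in which the bonds change, the electronic energy at B3LYP-D3(BJ)/def2-SVP in the gas phase stands at 26.3 kcal/mol below the complex of the two partners; C3-C4 is 1.56 Å long (bond order 0.97), O8-C6 is 1.62 Å long (0.81).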